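In `c1ccc(O[C:6]2=[CH:2][CH2:7][CH2:1]2)cc1>>c1ccc(O[C:6]([CH:2]=[CH2:7])=[CH2:1])cc1` a phenoxy group sits on C6, and its ether oxygen is the one heteroatom attached to a reacting atom. The step drawn here, read from left to right, is an electrocyclic ring opening of a cyclobutene. The reactant, `[CH:2]1=[C:6](Oc2ccccc2)[CH2:1][CH2:7]1`, holds a four-membered ring of carbon atoms, linked in the sequence C6, C2, C7, C1 and back to C6. The ring double bond joins C6 to C2. C6 bears the phenoxy oxygen and no hydrogen, and C2 bears one hydrogen. C7 and C1 are methylene carbons, joined to each other by a single bond. C1 is attached to the carbon that carries the phenoxy group, whereas C7 is attached to C2. The ring has no further substituent, so C2, C7 and C1 bear hydrogen alone. The phenyl ring stands one oxygen away from C6, and its six carbon atoms and both carbon-oxygen bonds of the ether are drawn identically on both sides. Reactant and product are isomers: no atom enters or leaves, every hydrogen stays on its carbon, and neither side shows a formal charge. One bond breaks: C1-C7 is lost, and the ring opens. No bond forms between atoms that were unconnected. C1-C6 rises to a double bond, C2-C7 rises to a double bond, and C6-C2 drops to a single bond. The product, `[CH2:7]=[CH:2][C:6](=[CH2:1])Oc1ccccc1`, is an open-chain diene with the phenoxy group on C6, and C1 and C7 are now terminal methylene carbons, each at the end of a new double bond.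

Gas phase, electronic energies, barriers from the reactant at its lowest located minimum; the geometries come from B3LYP-D3(BJ)/def2-SVP. At B3LYP-D3(BJ)/def2-SVP this step's barrier is 36.0 kcal/mol, at B3LYP-D3(BJ)/def2-TZVP 33.8 kcal/mol: a move by -2.2 kcal/mol. Of its class 208 steps are computed alike: for them that move has a median of -2.1 kcal/mol, and eight of ten lie between -2.4 kcal/mol and -1.6 kcal/mol: this step lies inside that span. A next step of this class computed alike: its barrier at B3LYP-D3(BJ)/def2-SVP plus the class's median, give or take 0.5 kcal/mol, is what to expect at B3LYP-D3(BJ)/def2-TZVP: it held in eight of ten or more of these steps. Tried on this step: 33.9 kcal/mol expected, 33.8 kcal/mol found at B3LYP-D3(BJ)/def2-TZVP: off by 0.1 kcal/mol, inside the allowance.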